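Which bonds have to be made and broken in `C=[C:9](C)/[N:2]=[C:4](/C)[NH2:7]>>C[C:4]#[N:2].C=[C:9](C)[NH2:7]`?

In this step a carbon-nitrogen bond forms, two carbon-nitrogen bonds break and a carbon-nitrogen double bond becomes a triple bond; the steps of its class, steps that start from one molecule, taken from a public data set and computed anew, all share this pattern of bonds between the same elements. The sorting looks at the changing bonds and at which of them share an atom, at nothing beyond in the molecule; the members hold up to 9 non-hydrogen atoms.

Which bond does what, by label? C9-N7 is the bond that forms. C9-N2 and C4-N7 are the two that break, and C4-N2 rises from a double bond to a triple bond.

What does the starting molecule carry at these four atoms? The reactant `C=[C:9](C)/[N:2]=[C:4](/C)[NH2:7]` is an amidine with an alkenyl group on its imine nitrogen. N2 stands between two carbons, with a single bond to C9 and a double bond to C4. C9 is an alkene carbon, bearing a methylene end and a methyl group. C4 bears a methyl group and the amino nitrogen N7, which has two hydrogens. The chain of reacting atoms runs from C9 through N2 and C4 to N7, and its two ends are the atoms that have to become bonded.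

What shape do the reacting atoms take at the saddle point? There C9, N2, C4 and N7 form a ring of four atoms.

What is new in the products? The one molecule has parted into two. C9 now bears N7, the amino nitrogen of the enamine `C=C(C)N`. C4 and N2 make up the cyano group of acetonitrile `C[C:4]#[N:2]`, with N2 bonded to C4 alone.

The two barriers are taken from the minimum at the reactant end of the path; one level serves throughout, B3LYP-D3(BJ)/def2-SVP, for geometries and harmonic frequencies too; free energies are for an ideal gas at 1 atm, 298.15 K; in this class one molecule passes through the saddle point. A free energy of activation holds more than the electronic barrier: the changes in zero-point energy and thermal enthalpy, and the entropy change times minus the temperature. This step's barrier is 85.0 kcal/mol in electronic energy and 83.6 kcal/mol in free energy: a correction of -1.4 kcal/mol. In the 36 steps counted for this class the median correction is -1.9 kcal/mol, four in five from -2.9 kcal/mol to -1.0 kcal/mol; this step's correction lies inside that range. For a further step of the class: its electronic barrier less 1.9 kcal/mol, margin 1.0 kcal/mol: enough in at least four of five counted steps. For this step the median correction gives 83.1 kcal/mol, the computed barrier 83.6 kcal/mol: a gap of 0.5 kcal/mol, inside the margin.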